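`C/[N:7]=[C:8](\c1ccc(-c2ccco2)cc1)[N:9]=[N+:5]=[N-:1]`

The methyl group sits on N7, and N7 is joined by a double bond to C8. C8 carries two further substituents: a phenyl ring and an azide group, the latter attached through N9. The azide group is a chain of three nitrogens, N9, N5 and N1, drawn with two adjacent double bonds, a formal positive charge on N5 and a formal negative charge on N1. The phenyl ring bears, para to C8, a furan ring, attached through the furan carbon next to the oxygen. In the reactant `C/[N:7]=[C:8](/[N:9]=[N+:5]=[N-:1])c1ccc(-c2ccco2)cc1`, the atoms N7, C8, N9, N5 and N1 make up an open chain, with the methyl group on N7 at one end and no substituent on N1 at the other.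

The reaction is a single step, `C/[N:7]=[C:8](\c1ccc(-c2ccco2)cc1)[N:9]=[N+:5]=[N-:1]>>C[n:7]1[c:8](-c2ccc(-c3ccco3)cc2)[n:9][n:5][n:1]1`. In this step N7-N1 forms, and the open chain closes on itself. N7-C8 drops to a single bond, and C8-N9 gains double-bond character. No atom is lost or added, and the product is an isomer of the reactant.

The product `C[n:7]1[n:1][n:5][n:9][c:8]1-c1ccc(-c2ccco2)cc1` contains a tetrazole, a five-membered ring of one carbon and four nitrogens, and as drawn it has no formal charges. The methyl group stays on N7, which is now a ring nitrogen bonded to both N1 and C8. The phenyl ring stays on C8, the one ring carbon, which lies between N7 and N9. N9, N5 and N1 form a row of three ring nitrogens, none with a substituent. The furan ring remains para to the tetrazole on the phenyl ring, and both of these rings appear unchanged in the product.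

A card of this reaction's class is counted over 32 reactions that we have computed ourselves, each with a path that joins its two ends; each is, as drawn, an azide-tetrazole ring closure; all of them start from an N-methylbenzimidoyl azide with a group in the para position. A barrier counts from the minimum at the reactant end of the path; all energies are electronic, at ωB97M-V/def2-TZVP//B3LYP-D3(BJ)/def2-SVP in the gas phase. Eight of ten barriers of the card lie between 13.7 kcal/mol and 13.9 kcal/mol; the median is 13.8 kcal/mol. Tried on its own members, each left out in turn, the median of the others misses the calculated barrier by 0.1 kcal/mol on the mean; 100% of these estimates lie within two kcal/mol. The card's estimate for this reaction, made without it, comes to 13.8 kcal/mol. Computed for this reaction itself, the barrier is 13.8 kcal/mol. Among the card's barriers this one lies at the lower edge of the span that holds eight of ten. The estimate came out exactly right, to the tenth; the card's mean error is 0.1 kcal/mol. At the saddle point, N7-N1 measures 2.19 Å to 2.20 Å in eight of ten of the card's reactions, 2.20 Å by the card's estimate and 2.20 Å in the calculation. The saddle point is early, judged by how far the bond changes have come.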